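Read this step for the bonds that have to be made and broken: `[H]/N=[CH:2]\C.[H]/N=[C:7](\N)[N:4](C)C>>[H]/N=[C:2](\C)[N:4](C)C.[H]/N=[CH:7]\N`. This step is classed by the bonds that change in it: a carbon-hydrogen bond forms, a carbon-nitrogen bond forms, a carbon-hydrogen bond breaks and a carbon-nitrogen bond breaks; the other members are steps that start from two molecules, taken from a public data set and computed anew, that share this pattern. In the steps of one class the same bonds change and the same ones share an atom; the members have at most 9 non-hydrogen atoms.

Which bonds are they? C7-H2 and N4-C2 form, while C2-H2 and N4-C7 break. Whose atoms are these? One molecule, `[H]/N=[CH:2]\C`, is the imine of acetaldehyde: C2 carries a methyl group and H2, and a double bond joins it to a nitrogen that bears one hydrogen. The other, `[H]/N=[C:7](\N)[N:4](C)C`, is a guanidine with two methyl groups on one nitrogen: C7 carries an amino group and N4, and a double bond joins it to a nitrogen that bears one hydrogen. N4 is that dimethylated nitrogen, bearing its two methyl groups. So each carbon starts with one of the two things that get exchanged: C2 holds H2, C7 holds N4. What do the reacting atoms do at the saddle point? C2, H2, C7 and N4 form a ring of four atoms there. What comes out? In `[H]/N=[C:2](\C)[N:4](C)C`, the new N4-C2 bond gives C2 the dimethylamino group beside its methyl group; in `[H]/N=[CH:7]\N`, the new C7-H2 bond gives C7 a hydrogen beside its amino group.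

Both barriers are electronic energies in the gas phase, counted from the separated molecules, on geometries from B3LYP-D3(BJ)/def2-SVP. At B3LYP/def2-SVP this step's barrier is 77.4 kcal/mol, at B3LYP-D3(BJ)/def2-SVP 67.7 kcal/mol: a move by -9.7 kcal/mol. Its class, 60 steps computed alike, has a median of -6.4 kcal/mol for that change, with eight of ten from -8.8 kcal/mol to -4.9 kcal/mol: this step lies under the lower end of that span. The barrier at B3LYP-D3(BJ)/def2-SVP of a next step computed alike is estimated by its barrier at B3LYP/def2-SVP with the class's median added, give or take 2.4 kcal/mol: eight of ten or more of the counted steps lay inside. Left as it stands, this step's 77.4 kcal/mol at B3LYP/def2-SVP lies 9.7 kcal/mol from its barrier at B3LYP-D3(BJ)/def2-SVP; the sum with the median, 71.0 kcal/mol, is 3.3 kcal/mol off, outside the allowance. The 60 steps counted include this step.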